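Of the four ways these two molecules can close a ring, which has the lowest barrier?

I start from the structures. On one side I have `C/[CH:4]=[N+:9](/C)[O-:2]`. C4 is double-bonded to N9, N9 carries a methyl group and a formal positive charge, and O2 carries the formal negative charge. On the other side I have `CO[CH:5]=[CH2:1]`. C5 bears the methoxy group, and C1 is the methylene end.

Two bonds form, and a ring of five atoms closes. The fork lies at the alkene: which of its two carbons goes to C4?

One answer is `C/[CH:4]=[N+:9](/C)[O-:2].CO[CH:5]=[CH2:1]>>CO[C@H:5]1[C@H:4](C)[N:9](C)[O:2][CH2:1]1`. Here C4-C5 forms and O2-C1 forms. The carbon with the methoxy group is bonded to C4.

The other answer is `C/[CH:4]=[N+:9](/C)[O-:2].CO[CH:5]=[CH2:1]>>CO[C@H:5]1[O:2][N:9](C)[C@@H:4](C)[CH2:1]1`. Here C4-C1 forms and O2-C5 forms. The carbon with the methoxy group is bonded to O2.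

On each path C4-N9 drops to a single bond, and C1-C5 drops to a single bond. Each answer also comes in two forms, endo and exo. That gives me four names: the endo substituted carbon at carbon path, the exo substituted carbon at carbon path, the endo substituted carbon at oxygen path and the exo substituted carbon at oxygen path.

Three questions are open. How long are the new bonds at each transition state? How high is each barrier? What goes with the barrier?

Before I follow the paths, one convention: the charges are IAO charges and the bond orders are of Wiberg's kind, in the IAO basis, at B3LYP-D3(BJ)/def2-SVP.

I take the carbon at carbon pair now. The optimised structure has 2.15 Å for C4-C5 and 2.09 Å for O2-C1 at the transition state of the endo substituted carbon at carbon path. Its exo counterpart comes to 2.15 Å for C4-C5 and 2.03 Å for O2-C1 at the transition state of the exo substituted carbon at carbon path. Where do these two stand along their paths? The transition state of the endo substituted carbon at carbon path is central, and the transition state of the exo substituted carbon at carbon path is central.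

Now the carbon at oxygen pair. The calculation has 2.14 Å for C4-C1 and 2.23 Å for O2-C5 at the transition state of the exo substituted carbon at oxygen path. Beside it stands 2.14 Å for C4-C1 and 2.22 Å for O2-C5 at the transition state of the endo substituted carbon at oxygen path. And where do these two stand? The transition state of the exo substituted carbon at oxygen path is early, and the transition state of the endo substituted carbon at oxygen path is early.

I turn to the barriers. Unless the sentence names something else, read every energy as electronic energy at ωB97M-V/def2-TZVP on geometries from B3LYP-D3(BJ)/def2-SVP in the gas phase and every barrier as measured from the separated molecules. For the four paths, in rising order of the barrier in electronic energy above the separated molecules at ωB97M-V/def2-TZVP//B3LYP-D3(BJ)/def2-SVP in the gas phase: the exo substituted carbon at oxygen path, 13.3 kcal/mol; the endo substituted carbon at oxygen path, 14.7 kcal/mol; the endo substituted carbon at carbon path, 20.9 kcal/mol; the exo substituted carbon at carbon path, 23.8 kcal/mol.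

I set the two carbon at oxygen paths side by side: the exo substituted carbon at oxygen path is favoured over the endo substituted carbon at oxygen path, of the paths computed. In numbers, the barrier in electronic energy above the separated molecules at ωB97M-V/def2-TZVP//B3LYP-D3(BJ)/def2-SVP in the gas phase of the endo substituted carbon at oxygen path lies 1.4 kcal/mol above that of the exo substituted carbon at oxygen path.

Where do the four transition states differ in charge? I take the two atoms of the starting molecule that share the new bonds. In rising order of the charge on C4 at the transition state: the endo substituted carbon at carbon path, -0.05 e, and the exo substituted carbon at carbon path, -0.04 e, about the same; the endo substituted carbon at oxygen path, -0.01 e, and the exo substituted carbon at oxygen path, -0.01 e, about the same. Next comes the oxygen: in rising order of the charge on O2 at the transition state: the exo substituted carbon at oxygen path, -0.51 e, and the endo substituted carbon at oxygen path, -0.50 e, about the same; the endo substituted carbon at carbon path, -0.42 e, and the exo substituted carbon at carbon path, -0.42 e, about the same.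

Does the charge on O2 go along with the barrier here?

Among the four paths, in every pair that differs in both, the lower barrier in electronic energy above the separated molecules at ωB97M-V/def2-TZVP//B3LYP-D3(BJ)/def2-SVP in the gas phase goes with the more negative charge on O2 at the transition state; in two further pairs the barrier differs though that charge does not.

Now the reaction energies. In rising order of the reaction energy in electronic energy between the separate, relaxed molecules of the two sides at ωB97M-V/def2-TZVP//B3LYP-D3(BJ)/def2-SVP in the gas phase: the exo substituted carbon at oxygen path, -36.6 kcal/mol, and the endo substituted carbon at oxygen path, -36.1 kcal/mol, about the same; the exo substituted carbon at carbon path, -27.1 kcal/mol, and the endo substituted carbon at carbon path, -27.0 kcal/mol, about the same.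

Does the reaction energy go along with the barrier here?

Among the four paths, in every pair that differs in both, the lower barrier in electronic energy above the separated molecules at ωB97M-V/def2-TZVP//B3LYP-D3(BJ)/def2-SVP in the gas phase goes with the lower reaction energy between the separate, relaxed molecules of the two sides; in two further pairs the barrier differs though the reaction energy does not.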